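`CO[C:8](=[CH2:6])[O:4][CH2:7][C:5](c1ccoc1)=[CH2:2]>>CO[C:8]([CH2:6][CH2:2][C:5](c1ccoc1)=[CH2:7])=[O:4]`

`CO[C:8](=[CH2:6])[O:4][CH2:7][C:5](C(=O)N(C)C)=[CH2:2]>>CO[C:8]([CH2:6][CH2:2][C:5](C(=O)N(C)C)=[CH2:7])=[O:4]`

As drawn, from left to right, either reaction is a Claisen-type [3,3]-sigmatropic rearrangement of an allyl vinyl or allyl aryl ether, sulfide or amine.

Both reactions share one reacting chain. Each reactant is an allyl vinyl ether: C8 carries a methoxy group, is double-bonded to the methylene carbon C6 and is single-bonded to O4; O4 is bonded to the methylene carbon C7, and C7 to C5, which is double-bonded to the methylene carbon C2. In both reactions the new bond C6-C2 forms and O4-C7 breaks. C8-O4 rises to a double bond, C7-C5 rises to a double bond, C6-C8 drops to a single bond and C5-C2 drops to a single bond. The one group that is changed sits on C5: in the 3-furyl member it is a 3-furyl group, a five-membered ring of four carbons and one oxygen; in the dimethylcarbamoyl member it is a dimethylcarbamoyl group, bonded through its carbonyl carbon, which also bears a nitrogen with two methyl groups. C5 stands next to C2, an atom of the forming bond, and next to C7, an atom of the breaking bond. Each product is a methyl ester with C8 as its carbonyl carbon; the chain runs through C6 and C2 to C5, which is double-bonded to C7 and carries the group.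

One set of geometries, from the gas phase, serves both media; either member's barrier starts from the reactant at its lowest located minimum; which barrier is the lower is said only for gaps over 1.0 kcal/mol; electronic energy and the level B3LYP-D3(BJ)/def2-SVP hold for every barrier here. The members are compared by their boat transition states, and the chair ones are left out. In the gas phase the barrier is 22.3 kcal/mol for the 3-furyl member and 18.5 kcal/mol for the dimethylcarbamoyl member; the gap is 3.8 kcal/mol, and the lower barrier is the dimethylcarbamoyl member's. For the 3-furyl member the barrier in a conductor-like polarizable continuum model of acetonitrile is 22.1 kcal/mol, for the dimethylcarbamoyl member it is 19.8 kcal/mol, a gap of 2.3 kcal/mol with the dimethylcarbamoyl member as the lower. Going from the gas phase to the conductor-like model of acetonitrile, the barrier of the 3-furyl member moves by -0.2 kcal/mol, that of the dimethylcarbamoyl member by +1.3 kcal/mol; the dimethylcarbamoyl member's barrier less the 3-furyl member's makes a gap of -3.8 kcal/mol before the change and of -2.3 kcal/mol after, a move of 1.5 kcal/mol. Among 1,479 counted pairs that 1,517 reactions of the class form, by size, the median move is 1.3 kcal/mol for a barrier and 0.4 kcal/mol for a gap, and eight gaps of ten move by 1.0 kcal/mol or less; where the gap is called in the gas phase, in 855 pairs, the order holds in the conductor-like model of acetonitrile in 730, turns in 1 and is too close to call in 124; this pair is among those counted. For a further pair of this class, the estimate of the gap in the conductor-like model of acetonitrile is the gap in the gas phase, to within 1.0 kcal/mol in eight cases of ten; the barriers themselves move at least twice as far: 1.3 kcal/mol in the median against 0.4 kcal/mol; what is counted is how the change of medium carries through a pair, not the error of the continuum model. This pair's own move of the gap, 1.5 kcal/mol, lies beyond the 1.0 kcal/mol of eight in ten; the dimethylcarbamoyl member has the lower barrier in the gas phase and in the conductor-like model of acetonitrile alike: the order holds.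

How often such an estimate holds was counted on some computed cases of the class; for further cases it may hold less often.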